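In the step `C[Se@@:8](=[O:9])[C:6](C)(C)[CH2:4]CCC#N>>C[Se:8][OH:9].C[C:6](C)=[CH:4]CCC#N`, H4-O9 forms, while H4-C4 and C6-Se8 break. As drawn, from left to right, this step is a selenoxide syn elimination. The reactant is a single molecule, `C[Se@@:8](=[O:9])[C:6](C)(C)[CH2:4]CCC#N`, in which Se8 carries a methyl group, the doubly bonded O9 and C6, and is drawn as a stereocentre. C6 carries two methyl groups besides Se8 and C4, and bears no hydrogen. C4 is a methylene carbon: it bears H4, one further hydrogen and a chain of two methylene groups that ends in a cyano group. Se8-O9 drops to a single bond, and C4-C6 rises to a double bond. The reacting atoms H4, O9, Se8, C6 and C4 form a ring of five atoms at the transition state. The product side holds two separate molecules. One is `C[Se:8][OH:9]`, where Se8 bears a methyl group and O9, O9 bears the former H4, and selenium is no longer drawn as a stereocentre. The other is the alkene `C[C:6](C)=[CH:4]CCC#N`, in which C6 bears two methyl groups and C4 bears one hydrogen and the chain with the cyano group. Each reaction energy is taken between the separate, relaxed molecules of the two sides; the geometries come from B3LYP-D3(BJ)/def2-SVP and stay the same at both levels; the comparison is of electronic energies in the gas phase. From M06-2X/def2-TZVP to ωB97M-V/def2-TZVP this step's reaction energy goes from 0.0 kcal/mol to 0.9 kcal/mol; the shift is +0.9 kcal/mol. Over 151 counted steps of this class, the same change of level shifts the reaction energy by +1.0 kcal/mol in the median, by +0.6 kcal/mol to +1.5 kcal/mol in eight of ten; this step, not one of those counted, lies inside that span. For a further step of this class, add 1.0 kcal/mol to its reaction energy at M06-2X/def2-TZVP to estimate the one at ωB97M-V/def2-TZVP, give or take 0.5 kcal/mol (how far that span reaches from its median); it is the shift's spread that the margin measures: how near either level comes to the true value is another matter. For this step the rule yields 0.0 kcal/mol plus 1.0 kcal/mol, that is 1.0 kcal/mol; the calculation at ωB97M-V/def2-TZVP has 0.9 kcal/mol, 0.1 kcal/mol away, inside the margin; the rule aside, 0.9 kcal/mol separates the value at M06-2X/def2-TZVP from the value at ωB97M-V/def2-TZVP.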